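Which groups sit on or next to the reacting atoms of `CC[C:2]#[N+:3][N-:1]C.CO[C:4]#[CH:9]>>CC[c:2]1[n:3][n:1](C)[cH:9][c:4]1OC`? In `CC[C:2]#[N+:3][N-:1]C` a chain of three atoms runs from C2 through N3 to N1. C2 carries an ethyl group, N1 carries a methyl group, and N3 in the middle carries no group at all. The formal charges stand on the two nitrogens: plus on N3, minus on N1. C2 and N3 are joined by a triple bond as drawn, and the two nitrogens by a single bond.

In `CO[C:4]#[CH:9]` the reacting atoms are the two carbons of a triple bond, C4 and C9. C4 carries a methoxy group through its oxygen. C9 is the terminal carbon and carries one hydrogen.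

The step drawn here, read from left to right, is a 1,3-dipolar cycloaddition of a nitrile imine to an alkyne.

Which atoms of one molecule meet which atoms of the other? The two ends of the chain take up the two carbons of the alkyne: C2 meets C4, and N1 meets C9. Two bonds form, C2-C4 and N1-C9, and no bond breaks as drawn.

What becomes of the two triple bonds? C2-N3 and C4-C9 are each drawn triple among the reactants. In a Kekulé drawing of the product each is a double bond.

What is new in `CC[c:2]1[n:3][n:1](C)[cH:9][c:4]1OC`? A five-membered ring of three carbons and two nitrogens has closed, and the formal charges are gone. The ethyl group on C2 and the methoxy group on C4 now stand on neighbouring ring atoms, as do the methyl group on N1 and the hydrogen on C9.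

Electronic energies in the gas phase, barriers from the separated molecules; both levels on geometries from B3LYP-D3(BJ)/def2-SVP.

Between B3LYP/def2-SVP and B3LYP-D3(BJ)/def2-SVP this step's barrier moves by -5.4 kcal/mol: from 9.1 kcal/mol to 3.7 kcal/mol. Eight of ten of the 103 steps of its class computed alike show a move between -7.5 kcal/mol and -4.8 kcal/mol, with a median of -5.8 kcal/mol: this step lies inside that span. What to allow for on a next step of this class computed alike: 1.7 kcal/mol around the barrier at B3LYP/def2-SVP with the class's median added, as in eight of ten or more of these steps. Tried on this step: 3.3 kcal/mol expected, 3.7 kcal/mol found at B3LYP-D3(BJ)/def2-SVP: off by 0.4 kcal/mol, inside the allowance.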